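`C/[N:1]=[C:2](C)/[CH:7]=[C:8](/C)[O:5][C:6](=O)c1cccnc1>>C[N:1](/[C:2](C)=[CH:7]\[C:8](C)=[O:5])[C:6](=O)c1cccnc1`

`C/[N:1]=[C:2](C)/[CH:7]=[C:8](/C)[O:5][C:6](=O)c1ccoc1>>C[N:1](/[C:2](C)=[CH:7]\[C:8](C)=[O:5])[C:6](=O)c1ccoc1`

Each of the two reactions drawn here, read from left to right, is a 1,5-shift of an acyl group from oxygen to nitrogen.

The single change between the two structures lies in the ring on the acyl carbon C6: the 3-pyridyl member carries a six-membered ring with one ring nitrogen, and the 3-furyl member a five-membered ring with one ring oxygen. In each ring the atom joined to C6 is a carbon, and one ring carbon lies between it and the ring's nitrogen or oxygen. The ring sits directly on C6, an atom that both gains and loses a bond in the reaction.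

Each reactant is an enol ester whose chain also holds an imine. Along the chain, the imine nitrogen N1 bears a methyl group and is double-bonded to C2, which bears a methyl group of its own. C2 is joined to C7, which bears one hydrogen, and C7 is double-bonded to C8, which carries a third methyl group. C8 is joined to the ester oxygen O5, and O5 to C6, which also holds the carbonyl oxygen.

In both reactions N1-C6 forms and O5-C6 breaks. As drawn, N1-C2 drops to a single bond, C2-C7 rises to a double bond, C7-C8 drops to a single bond and C8-O5 rises to a double bond. Each product is an amide, with N1 bonded to C6 and the ring still on C6, and its chain ends in a ketone at C8.

The geometries come from the gas phase for both media; the kind of energy and the level stay the same throughout: electronic energy, at B3LYP-D3(BJ)/def2-SVP; for either member a barrier is the height above the reactant at its lowest located minimum; which barrier is the lower is said only for gaps over 1.0 kcal/mol.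

In the gas phase the barrier is 5.6 kcal/mol for the 3-pyridyl member and 6.8 kcal/mol for the 3-furyl member, a gap of 1.2 kcal/mol with the 3-pyridyl member as the lower.

The barriers in a conductor-like polarizable continuum model of acetonitrile are 3.0 kcal/mol for the 3-pyridyl member and 4.4 kcal/mol for the 3-furyl member: the 3-pyridyl member has the lower barrier, by 1.4 kcal/mol.

Between the gas phase and the conductor-like model of acetonitrile the two barriers move by -2.6 kcal/mol (the 3-pyridyl member) and -2.4 kcal/mol (the 3-furyl member); taken as the 3-furyl member's barrier less the 3-pyridyl member's, the gap is +1.2 kcal/mol in the gas phase and +1.4 kcal/mol in the conductor-like model of acetonitrile, a move of 0.2 kcal/mol.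

With 151 pairs of 137 reactions of this class counted, the median size of a barrier's move is 1.1 kcal/mol, that of a gap's move 0.7 kcal/mol; 1.5 kcal/mol or less is the move of eight gaps in ten; 92 of the pairs have a gap that is called in the gas phase: in the conductor-like model of acetonitrile the order is kept in 83 of these, turned round in none and too close to call in 9; this pair is among those counted.

With a further pair of the class in view, carry the gap over from the gas phase to the conductor-like model of acetonitrile unchanged and allow 1.5 kcal/mol, which covers eight cases of ten; a barrier by itself moves by 1.1 kcal/mol in the median, more than a gap (0.7 kcal/mol) but less than twice as far; none of these numbers says how accurate the continuum model is.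

Here the gap moves by 0.2 kcal/mol, which is within the allowance of 1.5 kcal/mol; the order of the two holds, with the 3-pyridyl member the lower in the gas phase as in the conductor-like model of acetonitrile.

How often such an estimate holds was counted on some computed cases of the class; for further cases it may hold less often.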